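Which groups sit at the reacting atoms of `CC(C)/[C:10](=[C:7](\C)[CH-:2][N+:1]#[C:5]C)[CH3:3]>>CC(C)[C:10](/[C:7](C)=[CH:2]\[N:1]=[CH:5]\C)=[CH2:3]`? The step drawn here, read from left to right, is a [1,6] shift of hydrogen from a methyl group, cis to the dipole on the far carbon of the vinyl group, to the nitrile carbon of a C-vinyl nitrile ylide, giving a 2-azatriene.

C3 is that methyl carbon, and it stands on C10, which also carries an isopropyl group. C5, the nitrile carbon, bears a methyl group of its own and has a triple bond to N1.

What is each molecule? The reactant `C[C:5]#[N+:1][CH-:2]/[C:7](C)=[C:10](\[CH3:3])C(C)C` is the nitrile ylide. N1 carries the formal positive charge and C2 the formal negative charge, with one hydrogen on C2. C2 stands on C7, which bears a methyl group and has a double bond to C10. The product `[CH2:3]=[C:10](/[C:7](C)=[CH:2]\[N:1]=[CH:5]\C)C(C)C` is the azatriene, a neutral open chain running from C3 to C5.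

Which bonds are new and which are gone? H3-C5 forms and H3-C3 breaks, as H3 passes from C3 to C5. C3-C10 rises to a double bond, C10-C7 drops to a single bond, and C7-C2 rises to a double bond. The carbon-nitrogen triple bond of the ylide appears as a double bond in the product.

What stands at the two ends of the product chain? C3 is a methylene end. C5 carries the former H3 beside its methyl group.

The geometries come from B3LYP-D3(BJ)/def2-SVP and stay the same at both levels; the energies are electronic, in the gas phase; each reaction energy is taken between the reactant and the product, each at its lowest located minimum.

This step's reaction energy is -21.9 kcal/mol at B3LYP-D3(BJ)/def2-SVP and -27.5 kcal/mol at ωB97M-V/def2-TZVP: a shift of -5.6 kcal/mol.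

Over 166 counted steps of this class, shifts run from -5.5 kcal/mol to -2.6 kcal/mol in eight cases of ten, with a median of -4.0 kcal/mol; this step, one of those counted, lies under that span.

For a further step in this class, take 4.0 kcal/mol off the value at B3LYP-D3(BJ)/def2-SVP, and the result estimates that step's reaction energy at ωB97M-V/def2-TZVP; 1.5 kcal/mol is the margin, as far as that span reaches from the median; what the margin covers is the shift's spread among the counted steps, not the error of either level.

Worked on this step, -21.9 kcal/mol less 4.0 kcal/mol makes -25.9 kcal/mol; the calculation at ωB97M-V/def2-TZVP has -27.5 kcal/mol; the two values lie 1.6 kcal/mol apart, outside the margin; taken over unchanged, the value at B3LYP-D3(BJ)/def2-SVP would lie 5.6 kcal/mol from the one at ωB97M-V/def2-TZVP.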